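I start from the drawing: `F[C:2](/[CH:7]=[CH:9]/CCCC[CH:4]=[CH2:1])=[CH2:5]>>F[C:2]1=[CH:7][C@@H:9]2CCCC[C@@H:4]2[CH2:1][CH2:5]1`. Fluorine sits on C2, and C2 carries the methylene end C5 through a double bond. C2 is also joined to C7, and C7 is double-bonded to C9. C9 carries a tether of four methylene groups that ends at C4. C4 is double-bonded to the terminal methylene C1. The step drawn here, read from left to right, is an intramolecular Diels-Alder reaction.

Now the bonds. Two bonds form: C9-C4 and C5-C1. C7-C2 rises to a double bond. C9-C7 drops to a single bond. C2-C5 drops to a single bond, and so does C4-C1. The product as drawn has two six-membered rings sharing one bond, with fluorine on a ring double bond.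

Next I pin down the structures. The saddle point and the minima on both sides were optimised at B3LYP-D3(BJ)/def2-SVP in the gas phase. The saddle point is cis: the two rings meet at C9-C4, and the two atoms on those carbons that lie in neither ring are on the same side of that bond. Every other level is a single point on those structures. Two questions are open. How high is the barrier at each level? How far does each value stand from the one at the level of the optimisation?

Here the level is B3LYP-D3(BJ)/def2-SVP in the gas phase, energies are told in electronic energy and a barrier is measured from the reactant at its lowest located minimum, save where something else is named. The calculation gives a barrier of 25.6 kcal/mol above the reactant at its lowest located minimum, in electronic energy at B3LYP-D3(BJ)/def2-SVP in the gas phase. The whole step carries a -36.9 kcal/mol reaction energy between the reactant and the product, each at its lowest located minimum, in electronic energy at B3LYP-D3(BJ)/def2-SVP in the gas phase.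

I keep the basis set and take the dispersion correction away. That leaves a barrier of 33.4 kcal/mol above the reactant at its lowest located minimum, in electronic energy at B3LYP/def2-SVP//B3LYP-D3(BJ)/def2-SVP in the gas phase. The whole step now carries a -30.9 kcal/mol reaction energy between the reactant and the product, each at its lowest located minimum, in electronic energy at B3LYP/def2-SVP//B3LYP-D3(BJ)/def2-SVP in the gas phase. From B3LYP-D3(BJ)/def2-SVP to B3LYP/def2-SVP//B3LYP-D3(BJ)/def2-SVP the barrier, counted from the reactant at its lowest located minimum, rises by 7.8 kcal/mol; both barriers are in electronic energy in the gas phase.

Now I restore the correction and change the basis set. Here I find a barrier of 28.7 kcal/mol above the reactant at its lowest located minimum, in electronic energy at B3LYP-D3(BJ)/def2-TZVP//B3LYP-D3(BJ)/def2-SVP in the gas phase. Beside it stands a -30.0 kcal/mol reaction energy between the reactant and the product, each at its lowest located minimum, in electronic energy at B3LYP-D3(BJ)/def2-TZVP//B3LYP-D3(BJ)/def2-SVP in the gas phase. From B3LYP-D3(BJ)/def2-SVP to B3LYP-D3(BJ)/def2-TZVP//B3LYP-D3(BJ)/def2-SVP the barrier, counted from the reactant at its lowest located minimum, rises by 3.1 kcal/mol; both barriers are in electronic energy in the gas phase.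

I keep that basis set and go through the remaining functionals, one at a time. I begin with a barrier of 25.9 kcal/mol above the reactant at its lowest located minimum, in electronic energy at PBE0-D3(BJ)/def2-TZVP//B3LYP-D3(BJ)/def2-SVP in the gas phase. With it comes a -41.8 kcal/mol reaction energy between the reactant and the product, each at its lowest located minimum, in electronic energy at PBE0-D3(BJ)/def2-TZVP//B3LYP-D3(BJ)/def2-SVP in the gas phase. From B3LYP-D3(BJ)/def2-SVP to PBE0-D3(BJ)/def2-TZVP//B3LYP-D3(BJ)/def2-SVP the barrier, counted from the reactant at its lowest located minimum, moves by 0.3 kcal/mol: the two values count as about the same; both barriers are in electronic energy in the gas phase.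

On to the next one, with a barrier of 30.5 kcal/mol above the reactant at its lowest located minimum, in electronic energy at M06-2X/def2-TZVP//B3LYP-D3(BJ)/def2-SVP in the gas phase. Beside it I write a -36.6 kcal/mol reaction energy between the reactant and the product, each at its lowest located minimum, in electronic energy at M06-2X/def2-TZVP//B3LYP-D3(BJ)/def2-SVP in the gas phase. From B3LYP-D3(BJ)/def2-SVP to M06-2X/def2-TZVP//B3LYP-D3(BJ)/def2-SVP the barrier, counted from the reactant at its lowest located minimum, rises by 4.9 kcal/mol; both barriers are in electronic energy in the gas phase.

One level remains, and it gives a barrier of 32.1 kcal/mol above the reactant at its lowest located minimum, in electronic energy at ωB97X-D/def2-TZVP//B3LYP-D3(BJ)/def2-SVP in the gas phase. The whole step comes with a -38.6 kcal/mol reaction energy between the reactant and the product, each at its lowest located minimum, in electronic energy at ωB97X-D/def2-TZVP//B3LYP-D3(BJ)/def2-SVP in the gas phase. From B3LYP-D3(BJ)/def2-SVP to ωB97X-D/def2-TZVP//B3LYP-D3(BJ)/def2-SVP the barrier, counted from the reactant at its lowest located minimum, rises by 6.5 kcal/mol; both barriers are in electronic energy in the gas phase.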